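`COC(=O)Cc1ccc[n:6]c1.[CH2:4]1[O:7][O:3]1`

Notes to self, reacting atoms as drawn. N6 is the ring nitrogen of the pyridine, bonded to two ring carbons, each of which bears one hydrogen. One of these two neighbours links on to the ring carbon that holds the side chain, a methylene joined to a methyl ester group. The other partner is a three-membered ring of one carbon and two oxygens. Its carbon is C4, a methylene with two hydrogens; its oxygens are O7 and O3, bonded to each other and each bonded to C4. The step as drawn is `COC(=O)Cc1ccc[n:6]c1.[CH2:4]1[O:7][O:3]1>>COC(=O)Cc1ccc[n+:6]([O-:7])c1.[CH2:4]=[O:3]`. As drawn, from left to right, this step is an oxidation of a pyridine at nitrogen to its N-oxide by a dioxirane. On the left stand the pyridine with its ester side chain and the dioxirane. On the right stand the same ring with an oxygen on its nitrogen, and formaldehyde. The new bond is N6-O7. O7-O3 breaks and O7-C4 is lost, and O7 passes from its two ring partners to N6. O3-C4 rises to a double bond, and C4 with its two hydrogens and O3 make up the formaldehyde. The product ring carries formal charges on neighbouring atoms: positive on N6, negative on O7. Both levels are run on one set of geometries, from B3LYP-D3(BJ)/def2-SVP; a reaction energy is the difference between the separate, relaxed molecules of the two sides; the energies are electronic, in the gas phase. This step's reaction energy is -34.2 kcal/mol at B3LYP-D3(BJ)/def2-SVP and -27.2 kcal/mol at ωB97M-V/def2-TZVP: the reaction energy shifts by +7.0 kcal/mol. Over 36 counted steps of this class, the median shift is +6.8 kcal/mol and eight of ten fall between +6.2 kcal/mol and +7.7 kcal/mol; among those counted, this step lies inside that span. On a further step of the class, the reaction energy at ωB97M-V/def2-TZVP is estimated as the one at B3LYP-D3(BJ)/def2-SVP plus 6.8 kcal/mol, allowing 0.9 kcal/mol (how far that span reaches from its median); what the margin covers is the shift's spread among the counted steps, not the error of either level. Worked on this step, -34.2 kcal/mol plus 6.8 kcal/mol makes -27.4 kcal/mol; at ωB97M-V/def2-TZVP the calculation gives -27.2 kcal/mol; the difference, 0.2 kcal/mol, is inside the margin; taken over unchanged, the value at B3LYP-D3(BJ)/def2-SVP would lie 7.0 kcal/mol from the one at ωB97M-V/def2-TZVP.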